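`Br[c:9]1[n:2][n:11][cH:4][n:1][n:8]1.C[C:6]#[CH:5]>>C[C:6]1=[CH:5][C@:9]2(Br)[N:2]=[N:11][C@H:4]1[N:1]=[N:8]2`

`CC[c:9]1[n:2][n:11][cH:4][n:1][n:8]1.C[C:6]#[CH:5]>>CC[C@:9]12[N:2]=[N:11][C@H:4]([N:1]=[N:8]1)[C:6](C)=[CH:5]2`

One class holds both reactions shown: taken from left to right as drawn, either one is a Diels-Alder reaction of an azine with an alkyne.

The two reactions differ in a single group: C9 bears a bromine atom in the bromo member and an ethyl group in the ethyl member. The left-hand side of each reaction holds two molecules. One is a six-membered azine ring, which runs C9, N2, N11, C4, N1, N8; the other is propyne, with its triple bond between C5 and C6, a methyl group on C6 and a hydrogen on C5. The right-hand side holds one bicyclic molecule. In both members, two bonds form: C9-C5 and C4-C6. C9 and C4 are now the bridgeheads, linked by three bridges of two atoms each: C5-C6, N2-N11 and N8-N1. C5-C6 drops to a double bond, and N2-N11 and N8-N1 rise to double bonds. C9-N2, N11-C4, C9-N8 and N1-C4 drop to single bonds. No bond between two atoms of the left-hand side is gone. The changed group stands directly on an atom whose bonds change, on both sides: on C9 as a ring carbon on the left, and on C9 as the bridgehead joined to C5 on the right.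

The same structures, those optimised at B3LYP-D3(BJ)/def2-SVP, are used at both levels; lower means more negative or less positive, and a lower member is named only where the two differ by more than 1.0 kcal/mol; either member's reaction energy is a difference between the separate, relaxed molecules of the two sides: right-hand side less left-hand side; the four reaction energies are electronic energies, computed for the gas phase.

The bromo member has a reaction energy of -39.5 kcal/mol at B3LYP-D3(BJ)/def2-SVP, the ethyl member one of -39.4 kcal/mol: too close to call, the difference being 0.1 kcal/mol.

The reaction energies at ωB97M-V/def2-TZVP are -40.0 kcal/mol (the bromo member) and -38.8 kcal/mol (the ethyl member); the difference comes to 1.2 kcal/mol, and the lower value belongs to the bromo member.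

The ethyl member's reaction energy less the bromo member's equals the energy of an exchange on paper, in which the ethyl member's reaction runs forwards and the bromo member's backwards.

From B3LYP-D3(BJ)/def2-SVP to ωB97M-V/def2-TZVP, -0.5 kcal/mol is the shift of the bromo member's reaction energy and +0.6 kcal/mol that of the ethyl member's; the difference was +0.1 kcal/mol and becomes +1.2 kcal/mol: a change of 1.1 kcal/mol.

For this class the count runs over 100 pairs, which draw on 84 reactions: this change of level shifts a reaction energy by 1.0 kcal/mol and the difference within a pair by 0.9 kcal/mol, median sizes; in eight pairs out of ten the difference changes by at most 1.2 kcal/mol; a lower member can be named at B3LYP-D3(BJ)/def2-SVP in 82 pairs: at ωB97M-V/def2-TZVP the same member is lower in 71, the other in none, and the call is too close in 11; this pair is one of the pairs counted for the class.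

Looking ahead to the next pair of this class, carry the difference at B3LYP-D3(BJ)/def2-SVP over unchanged; eight times out of ten the difference at ωB97M-V/def2-TZVP lies within 1.2 kcal/mol of that; of the 82 ranked pairs the ranking survives in 71; for a single reaction energy the median shift is 1.0 kcal/mol: above a difference's 0.9 kcal/mol, yet under twice that; whether either level is right in itself, these counts do not say.

Carried over unchanged, this pair's difference would be off by 1.1 kcal/mol, within the 1.2 kcal/mol allowed; no ranking can be given at B3LYP-D3(BJ)/def2-SVP; at ωB97M-V/def2-TZVP the bromo member is the lower.

How often such an estimate holds was counted on some computed cases of the class; for further cases it may hold less often.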